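Question: in the step `O=C1C[C@H]2[O:9][C@@H:2]12>>[O-]C1=[C+:2][C@H]([OH:9])C1`, which bonds change, how far has each come at the saddle point, and how high is the barrier?

The reactant `O=C1C[C@H]2[O:9][C@@H:2]12` is drawn as a four-membered carbon ring fused to a three-membered ring that holds the oxygen O9. C2 belongs to both rings. It carries the hydrogen H2, it is bonded to O9, and its neighbour in the carbon ring is the carbonyl carbon. In the product `[O-]C1=[C+:2][C@H]([OH:9])C1` only the four-membered ring is left. O9 is now a hydroxyl oxygen on the other former ring-fusion carbon, C2 is drawn with a formal positive charge, and the former carbonyl oxygen is drawn with a formal negative charge. Three bonds change between the two drawings. O9-H2 forms. C2-H2 breaks. O9-C2 breaks. The three reacting atoms make up a ring of three atoms at the transition state.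

The forecaster reasoned that a hydrogen shift inside so tight a triangle should be costly, with poor overlap to both partners. It reasoned that the separated charges of the product, with nothing around to steady them, should add to the cost, and it expected the opening of the fused rings to give some of that back. On the two breaking bonds, the forecaster argued that the oxygen ring should open readily and that the positive charge growing on C2 should be what readies the hydrogen to leave. The forecaster therefore expected O9-C2 to be further along than C2-H2 at the saddle point, and it expected the hydrogen to be still closer to carbon than to oxygen there.

The saddle point and the energies at B97-D3/def2-mSVP are those of the data set of Grambow, Pattanaik and Green: enthalpies in the gas phase, each side as the set optimised it. The set checked that the motion of the imaginary mode fits the bonds that change and reports no path followed down from the saddle point. Bond orders (Wiberg, IAO basis) and IAO charges are ours, at B3LYP-D3(BJ)/def2-SVP on the set's geometries, as is any energy named at that level.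

The reactant geometry has a C2-H2 distance of 1.09 Å in the reactant and an O9-C2 distance of 1.45 Å. The optimised saddle point shows 1.09 Å for O9-H2 and 1.51 Å for C2-H2 and 1.81 Å for O9-C2 at the transition state. The forecast that the hydrogen would still be closer to carbon than to oxygen does not hold. For the bond from carbon to hydrogen, the forecast of 1.35 Å for C2-H2 is 0.16 Å shorter than the calculated value. The forecast of 1.95 Å for O9-C2 is 0.14 Å longer than the calculated value and counts as a hit.

How far has each bond come? In terms of bond order, O9-H2 stands at 70% of its change in bond order, C2-H2 stands at 71% of its change in bond order, and O9-C2 stands at 69% of its change in bond order. For the two bonds to hydrogen, at the transition state, C2-H2 and O9-H2 are about equally far along. On the two breaking bonds: the blind forecast that O9-C2 would be further along than C2-H2 at the transition state stays open: the calculation does not settle it. As to where the saddle point stands between the two sides, this is a late transition state.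

How high is the climb? The calculation finds a barrier above the reactant that comes to 65.5 kcal/mol. Set against that number, the blind forecast of 52.0 kcal/mol for the barrier lies 13.5 kcal/mol under the calculated value. The two sides differ by a reaction energy that comes to 64.9 kcal/mol. For the way back there remains a reverse barrier of 0.7 kcal/mol above the product.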